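`C[C@@:1]1(C(F)F)[CH:6]=[CH:9][O:5]1>>C/[C:1](C(F)F)=[CH:6]/[CH:9]=[O:5]`

`C[C@:1]1(CC#N)[CH:6]=[CH:9][O:5]1>>C/[C:1](CC#N)=[CH:6]/[CH:9]=[O:5]`

One class holds both reactions shown: taken from left to right as drawn, either one is a four-electron ring opening of a 2H-oxete.

The difluoromethyl member and the cyanomethyl member share their core: each left-hand side is a four-membered ring of three carbons and one oxygen, and each right-hand side is an open-chain unsaturated aldehyde. In the ring, C1 is bonded to C6 and O5, O5 to C9, and C6 to C9 by a double bond. The bond changes are the same for both members: O5-C1 breaks, so the ring is gone. O5-C9 rises to a double bond, C6-C1 rises to a double bond, and C9-C6 drops to a single bond. The one group changed is the substituent on C1: difluoromethyl in the difluoromethyl member, cyanomethyl in the cyanomethyl member. On both sides it sits directly on C1, an atom whose bonds change.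

Reactants and products keep the structures optimised at B3LYP-D3(BJ)/def2-SVP, at whichever level their energy is computed; the reaction energies compared are electronic ones, for the gas phase; both reaction energies are defined alike: the difference between the reactant and the product, each at its lowest located minimum, with the left-hand side subtracted; reaction energies are ranked with their signs, the more negative being the lower, and not ranked at 1.0 kcal/mol or less apart. For the reaction energy at M06-2X/def2-TZVP the calculation returns -19.1 kcal/mol for the difluoromethyl member and -20.7 kcal/mol for the cyanomethyl member; the cyanomethyl member's reaction energy is the lower of the two, by 1.6 kcal/mol. The difluoromethyl member has a reaction energy of -19.4 kcal/mol at ωB97M-V/def2-TZVP, the cyanomethyl member one of -20.7 kcal/mol: a difference of 1.3 kcal/mol, and the cyanomethyl member lies lower. Run the cyanomethyl member's reaction forwards and the difluoromethyl member's backwards, on paper: the energy of that exchange is the cyanomethyl member's reaction energy less the difluoromethyl member's. The shifts from M06-2X/def2-TZVP to ωB97M-V/def2-TZVP are -0.3 kcal/mol (the difluoromethyl member) and 0.0 kcal/mol (the cyanomethyl member); the difference was -1.6 kcal/mol and becomes -1.3 kcal/mol: a change of 0.3 kcal/mol. In this class, where 368 pairs of 264 reactions are counted, this change of level shifts a reaction energy by 0.3 kcal/mol and the difference within a pair by 0.4 kcal/mol, median sizes; in eight pairs out of ten the difference changes by at most 0.8 kcal/mol; for the 296 pairs that can be ranked at M06-2X/def2-TZVP, the ranking at ωB97M-V/def2-TZVP is the same in 280, reversed in none and too close to call in 16; that count includes this pair. In the case of one more pair from this class, carry the difference at M06-2X/def2-TZVP over unchanged; eight times out of ten the difference at ωB97M-V/def2-TZVP lies within 0.8 kcal/mol of that; the lower member stays the lower in 280 of 296 pairs that can be ranked; single reaction energies are shifted no more than differences in this class: 0.3 kcal/mol against 0.4 kcal/mol in the median; whether either level is right in itself, these counts do not say. This pair's own difference changes by 0.3 kcal/mol between the two settings, within the rule's 0.8 kcal/mol; at M06-2X/def2-TZVP as at ωB97M-V/def2-TZVP, the lower reaction energy belongs to the cyanomethyl member.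

How often such an estimate holds was counted on some computed cases of the class; for further cases it may hold less often.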